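A: Start with the groups. In `CC(C)[C:9]1=[CH:2][CH:7]=[CH:8][C@@H:5]1[SiH3:3]>>CC(C)[C@@:9]1([SiH3:3])[CH:2]=[CH:7][CH:8]=[CH:5]1` the silyl group sits on C5, a saturated ring carbon that also carries one hydrogen. The isopropyl group sits on C9, the ring neighbour of C5, and C9 carries no hydrogen.

B: What lies around the rest of the ring?

A: The ring has five carbons. Going round from C9, the atoms run C2, C7, C8 and C5, and each of C2, C7 and C8 carries one hydrogen. On the left of the arrow the double bonds are C9-C2 and C7-C8.

B: And on the right?

A: There the silyl group stands on C9 beside the isopropyl group, and C9 is the saturated ring carbon. C5 now carries only its hydrogen. The double bonds are C2-C7 and C5-C8.

B: Then read off the bonds that have to change.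

A: Si3-C9 forms and Si3-C5 breaks. C5-C8 rises to a double bond, and so does C2-C7. C9-C2 drops to a single bond, and so does C7-C8. The silicon only has to pass between two neighbouring ring atoms, and the isopropyl group stays on C9 throughout.

B: What kind of step is that?

A: As drawn, from left to right, this step is a [1,5]-sigmatropic shift of a silyl group around a cyclopentadiene ring.

B: Before any calculation, what would one make of it from the structures alone?

A: The forecaster pictured silicon bridging C5 and C9 in a single stage with no intermediate. It reasoned that the large, diffuse orbitals of silicon should stabilise that bridged transition state. It also thought that the isopropyl group on C9 should raise the barrier slightly.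

B: And the direction of the energy change?

A: The forecaster reasoned that the product should be the less stable side because C9 would become a quaternary carbon bearing both groups. It expected the step to be mildly uphill. The forecaster concluded that an uphill step would put the transition state late.

B: What about the two bonds to silicon?

A: The forecaster argued that the bridging geometry would make the two distance changes simultaneous. It concluded that neither bond would clearly lead the other.

B: Then to the calculation. On what footing do the numbers stand?

A: Energies are given in electronic energy at B3LYP-D3(BJ)/def2-SVP in the gas phase, unless something else is named, and a barrier is counted from the minimum at the reactant end of the path. Also, by bond order is meant the Wiberg bond order in the IAO basis.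

B: Take the overall shape of the path.

A: The blind forecast that the path would run in one stage holds: the path runs in one stage.

B: Now follow the silicon between its two ring carbons. How do its contacts to C9 and C5 stand in the middle of the stretch?

A: At 50% of the stretch of the path in which the bonds change the electronic energy at B3LYP-D3(BJ)/def2-SVP in the gas phase is 14.4 kcal/mol above the minimum at the reactant end of the path, with Si3-C9 at 2.19 Å (bond order 0.36), Si3-C5 at 2.11 Å (0.50).

B: Where is the saddle point?

A: The transition state lies at 54% of the stretch of the path in which the bonds change. The blind forecast that the transition state would be late does not hold: judged by how far the bond changes have come, the transition state is central.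

B: How high is it?

A: The climb comes out as a barrier of 14.7 kcal/mol in electronic energy above the minimum at the reactant end of the path at B3LYP-D3(BJ)/def2-SVP in the gas phase. Beside it stands a barrier of 13.0 kcal/mol in electronic energy above the minimum at the reactant end of the path at ωB97M-V/def2-TZVP//B3LYP-D3(BJ)/def2-SVP in the gas phase. The blind forecast of 14.0 kcal/mol for the barrier in electronic energy above the minimum at the reactant end of the path at B3LYP-D3(BJ)/def2-SVP in the gas phase lies 0.7 kcal/mol under the calculated value and counts as a hit.

B: Do the two bonds to silicon change together or one after the other?

A: Si3-C9 reaches half of its change at 53% of the stretch of the path in which the bonds change. Si3-C5 reaches half of its change at 54% of that stretch. The blind forecast that the two bonds would change together along the path is left without a verdict here.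

B: Look past the saddle point, then, at the far side of the stretch. Where do the silicon and its two ring carbons stand there?

A: At 97% of the stretch of the path in which the bonds change the electronic energy at B3LYP-D3(BJ)/def2-SVP in the gas phase is 5.9 kcal/mol above the minimum at the reactant end of the path, with Si3-C9 at 1.96 Å (bond order 0.75), Si3-C5 at 2.54 Å (0.09). The point at 97% of that stretch is not the path's end: its energy stands 2.2 kcal/mol above the minimum at the product end of the path. The calculation gives a 3.7 kcal/mol reaction energy in electronic energy between the minima at the two ends of the path at B3LYP-D3(BJ)/def2-SVP in the gas phase.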